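This is a single molecule with an ester at one end and a free hydroxyl group at the other: `[H]/N=C/[C:3](O[CH2:1][CH2:2][OH:6])=[O:9]>>[H]/N=C/[C:3]1([OH:9])O[CH2:1]1.[O:6]=[CH2:2]`. The steps of one class all share one pattern of changing bonds between the same elements; in this step a carbon-carbon bond forms, a hydrogen-oxygen bond forms, a carbon-carbon bond breaks, a hydrogen-oxygen bond breaks, a carbon-oxygen single bond becomes a double bond and a carbon-oxygen double bond becomes a single bond; the members are steps that start from one molecule, taken from two public data sets and computed anew. The class takes in which changing bonds share an atom and leaves out all else in a structure; in size the members go up to 10 non-hydrogen atoms.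

C3 is the carbonyl carbon of the ester, double-bonded to O9. It also bears the ester oxygen and the imine carbon, which is itself double-bonded to a nitrogen carrying one hydrogen. The ester oxygen is joined to C1. C1 and C2 are both methylene groups, bonded to each other in a two-carbon chain. C2 carries the hydroxyl oxygen O6, and O6 carries H6. In this step O6-H6 breaks and O9-H6 forms, which places the hydroxyl hydrogen on the old carbonyl oxygen. C1-C2 breaks and C1-C3 forms. C2-O6 rises to a double bond and C3-O9 drops to a single bond. At the saddle point the reacting atoms C1, C2, O6, H6, O9 and C3 form a ring of six atoms.

One product is an epoxide, with a new three-membered ring made of C3, C1 and the old ester oxygen. C3 now bears a hydroxyl group as well as the imine carbon. The other product is formaldehyde, made of C2 and O6.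

The two barriers told here count from the minimum at the reactant end of the path; in this class one molecule passes through the saddle point; all at B3LYP-D3(BJ)/def2-SVP in the gas phase, the geometries and harmonic frequencies too. To the electronic barrier is added the change in zero-point energy, the energy that a molecule's vibrations keep even at absolute zero. In electronic energy the barrier is 76.2 kcal/mol, with zero-point energy 71.6 kcal/mol: this step's correction comes to -4.6 kcal/mol. -3.3 kcal/mol is the median correction over 162 of the class's steps, and -4.6 kcal/mol to -2.2 kcal/mol holds four in five of them; the step told here lies at the lower end of that range. With only the electronic barrier of a further step in hand: take off 3.3 kcal/mol, keep 1.3 kcal/mol as margin; at least four of five counted steps lay inside. Applied here the rule yields 72.9 kcal/mol, the calculation 71.6 kcal/mol; that leaves 1.3 kcal/mol, which is inside the margin.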